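In the reaction as drawn, `COc1ccc([C:8]#[N+:3][CH2-:1])cc1.CC[C:9]#[CH:4]>>CC[C:9]1=[CH:4][C:8](c2ccc(OC)cc2)=[N:3][CH2:1]1`, a para-methoxyphenyl group sits on C8 and an ethyl group on C9, while C4 bears one hydrogen and C1 two. The step drawn here, read from left to right, is a 1,3-dipolar cycloaddition of a nitrile ylide to an alkyne.

What is each molecule? The nitrile ylide is an open chain of C8, N3 and C1. As drawn, a triple bond links C8 and N3, N3 carries a formal positive charge, and C1, a methylene end, carries a formal negative charge. The aryl ring on C8 bears its methoxy group para to C8. The other molecule is a terminal alkyne: C4 and C9 share the triple bond, C4 stands at the open end, and the ethyl group stands on C9.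

Which bonds form? Two bonds form, and each joins one end of the chain to one end of the alkyne. C8-C4 forms between the aryl-bearing carbon and the hydrogen-bearing carbon. C1-C9 forms between the methylene carbon and the ethyl-bearing carbon.

Which links remain with a new order as drawn? C4-C9, a triple bond in the alkyne, is a double bond in the product. The link between C8 and N3, a triple bond in the ylide, is also a double bond there. No bond breaks.

What is new in the product? It carries no formal charge and holds a five-membered ring. C8 now bears the aryl group and a double bond to N3, C4 its hydrogen and a double bond to C9, C9 the ethyl group, and C1 its two hydrogens between N3 and C9.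

On geometries from B3LYP-D3(BJ)/def2-SVP throughout: electronic energies in the gas phase, with barriers from the separated molecules. This step's barrier is 10.4 kcal/mol at M06-2X/def2-TZVP and 10.0 kcal/mol at ωB97M-V/def2-TZVP: it moves by -0.4 kcal/mol. Over 31 steps of the class, computed alike, that change has a median of -0.3 kcal/mol; its middle eight tenths run from -0.8 kcal/mol to +0.3 kcal/mol: this step lies inside that span. A small median move, -0.3 kcal/mol: what counts on a next step of this class computed alike is the allowance, 0.6 kcal/mol around the barrier at M06-2X/def2-TZVP with the median added: it held in eight of ten or more of these steps. On this step itself 10.4 kcal/mol with the median added gives 10.1 kcal/mol, 0.1 kcal/mol from the 10.0 kcal/mol at ωB97M-V/def2-TZVP: within that allowance; without the median added the miss is 0.4 kcal/mol; this step is itself among the 31 steps counted.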